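`O=[C:8]1[O:7][CH2:5][CH:6]=[CH:9][C@H:2]1C1CC1>>O=[C:8]=[O:7].C1CC1/[CH:2]=[CH:9]/[CH:6]=[CH2:5]`

`O=[C:8]1[O:7][CH2:5][CH:6]=[CH:9][C@H:2]1c1ccco1>>O=[C:8]=[O:7].c1coc(/[CH:2]=[CH:9]/[CH:6]=[CH2:5])c1`

The two reactions drawn here belong to one class: read from left to right, each is a retro-hetero-Diels-Alder loss of carbon dioxide from a 3,6-dihydro-2-pyranone to a diene.

The single change between the two structures is the group on C2: a three-membered carbocycle in the cyclopropyl member, and a five-membered oxygen heterocycle, attached through the carbon beside its oxygen, in the 2-furyl member. The rest of each molecule is one six-membered lactone ring. Read around from the carbonyl carbon C8, it runs through the ring oxygen O7, the methylene carbon C5 and the alkene carbons C6 and C9 to C2, a stereocentre bearing one hydrogen and the varied group, which closes back onto C8. In each reaction two bonds break, C2-C8 and C5-O7, and no new bond between separate atoms forms. The varied group therefore sits directly on an atom that loses a bond. C9-C6 drops to a single bond, while C2-C9 and C6-C5 each rise to a double bond. O7-C8 also rises to a double bond, and C8 departs with its two oxygens as carbon dioxide, the same product in both reactions. The other product is an open-chain diene running from C2 through C9 and C6 to C5, with the C2-C9 double bond drawn trans. C5 is its methylene end, and the varied group stands on the opposite end.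

All barriers here come from one level, B3LYP-D3(BJ)/def2-SVP, in the gas phase; gaps of 1.0 kcal/mol or less are left uncalled; for either member a barrier is the height above the reactant at its lowest located minimum; both kinds of energy are asked on one set of geometries, optimised at B3LYP-D3(BJ)/def2-SVP, with the harmonic frequencies from there; to get the zero-point-corrected energy, the harmonic vibrations' zero-point energy is added to the electronic energy.

For the cyclopropyl member the barrier in electronic energy is 38.8 kcal/mol, for the 2-furyl member it is 36.4 kcal/mol: the two lie 2.4 kcal/mol apart, and the 2-furyl member has the lower barrier.

In the zero-point-corrected energy one finds a barrier of 36.1 kcal/mol for the cyclopropyl member and of 33.7 kcal/mol for the 2-furyl member; the 2-furyl member's is the lower by 2.4 kcal/mol.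

With the change of the kind of energy the cyclopropyl member's barrier moves by -2.7 kcal/mol and the 2-furyl member's by -2.7 kcal/mol; the gap, the 2-furyl member's barrier less the cyclopropyl member's, stays at -2.4 kcal/mol: no move, to the tenth.

Over 387 counted pairs, made of 306 reactions of this class, a barrier's move has a median size of 2.5 kcal/mol, a gap's move one of 0.1 kcal/mol, and eight of ten gaps move by no more than 0.4 kcal/mol; 267 of the pairs have a gap that is called in electronic energy: in the zero-point-corrected energy the order is kept in 257 of these, turned round in none and too close to call in 10; this pair is one of those counted.

For a further pair of this class, take the gap in electronic energy as the estimate of the gap in the zero-point-corrected energy, usually to within 0.4 kcal/mol; a single barrier is another matter: its median move, 2.5 kcal/mol, is at least twice the gap's, 0.1 kcal/mol; how true the harmonic treatment is lies outside these numbers.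

The gap of this pair moves by 0.0 kcal/mol, which lies within the 0.4 kcal/mol of eight in ten; the pair's order holds: the 2-furyl member has the lower barrier in electronic energy and in the zero-point-corrected energy.

How often such an estimate holds was counted on some computed cases of the class; for further cases it may hold less often.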